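Bonds to make and break in `C[O:2][C:5](C)(C)[C@H:8](C)[OH:6]>>C[O:2][C@H:8](C)[C:5](C)(C)[OH:6]`: C5-O6 forms, C8-O2 forms, C5-O2 breaks, C8-O6 breaks. The steps classed with this one are steps that start from one molecule, taken from two public data sets and computed anew; they share one pattern of bonds with it: two carbon-oxygen bonds form and two carbon-oxygen bonds break. The class takes in which changing bonds share an atom and leaves out all else in a structure; in size the members go up to 9 non-hydrogen atoms. Now the molecule itself. The reactant is an open-chain alcohol that is also a methyl ether, with four carbons in its backbone. It is uncharged and has no ring and no multiple bond. The two reacting carbons, C5 and C8, are directly bonded to each other, and each carries one of the two reacting oxygens. C5 has no hydrogen: it bears two methyl groups, C8 and O2. O2 is the ether oxygen, and its other substituent is a methyl group. C8 bears one methyl group, one hydrogen, C5 and O6, and it is the molecule's stereocentre, drawn with a defined configuration. O6 is the hydroxyl oxygen. Worth noting for later: at the saddle point the reacting atoms C5, O2, C8 and O6 form a ring of four atoms. The product is an isomer of the reactant, again an alcohol and a methyl ether: C8 now bears the methoxy group, and C5 now bears the hydroxyl group. The two barriers told here count from the minimum at the reactant end of the path; in this class one molecule passes through the saddle point; all at B3LYP-D3(BJ)/def2-SVP, geometries and harmonic frequencies too, as an ideal gas at 298.15 K and 1 atm. A free energy of activation holds more than the electronic barrier: the changes in zero-point energy and thermal enthalpy, and the entropy change times minus the temperature. This step's barrier is 77.8 kcal/mol in electronic energy and 73.2 kcal/mol in free energy: a correction of -4.6 kcal/mol. The entropy term alone comes to -1.2 kcal/mol: a single molecule keeps its translation and nearly all its rotation on the way to the saddle point. Among 127 steps of this class the correction runs from -4.9 kcal/mol to -2.6 kcal/mol in four cases of five, with -3.5 kcal/mol as its median; the step told here lies inside that range. With 3.5 kcal/mol taken off, the electronic barrier met the barrier in free energy within 1.4 kcal/mol in at least four of five counted steps; the same serves for a further step of the class. Here: 74.3 kcal/mol with the median correction, 73.2 kcal/mol by the calculation: 1.1 kcal/mol apart, inside the margin.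

How often such an estimate holds was counted on some computed cases of the class; for further cases it may hold less often.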